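`Fc1ccccc1[C@H:6]1[CH2:9][C@H:11]2[CH:8]=[CH:2][C@@H:4]1[CH:5]=[CH:7]2>>Fc1ccccc1[CH:6]=[CH2:9].[cH:11]1[cH:8][cH:2][cH:4][cH:5][cH:7]1`

`O=C(C(F)(F)F)[C@@H:6]1[CH2:9][C@@H:11]2[CH:8]=[CH:2][C@H:4]1[CH:5]=[CH:7]2>>O=C(C(F)(F)F)[CH:6]=[CH2:9].[cH:11]1[cH:8][cH:2][cH:4][cH:5][cH:7]1`

Read from left to right, both reactions drawn here are of one class: each is a retro-Diels-Alder loss of an alkene from a bicyclooctadiene to an arene.

The 2-fluorophenyl member and the trifluoroacetyl member start from one carbon frame. Two bridgehead carbons, C4 and C11, are joined by three two-carbon bridges. Two of these bridges are alkenes, with double bonds C8-C2 and C5-C7. The third bridge is saturated: C9 is a methylene bonded to C11, and C6 is bonded to C4 and carries one hydrogen and the group.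

Read from left to right, two bonds break in each reaction, C11-C9 and C4-C6, and no bond forms between atoms that were apart. C6 and C9 stay bonded to each other as the saturated bridge leaves, and C6-C9 rises to a double bond. The carbons C11, C8, C2, C4, C5 and C7 already make up a ring in the reactant, and that ring comes away as benzene.

The one thing changed from member to member is the group on C6, an atom that loses a bond in the reaction. In the 2-fluorophenyl member a benzene ring is attached to C6 through one ring carbon, with the fluorine on the neighbouring ring carbon. In the trifluoroacetyl member C6 is attached to a carbonyl carbon, which also carries a trifluoromethyl group. The second product keeps that group on C6 and has two hydrogens on C9: a fluorinated styrene from the 2-fluorophenyl member, a vinyl ketone from the trifluoroacetyl member.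

The zero of both barriers is the reactant at its lowest located minimum; the geometries come from B3LYP-D3(BJ)/def2-SVP for both kinds of energy, the harmonic frequencies from the same level; the level B3LYP-D3(BJ)/def2-SVP and the gas phase apply to every barrier here; which barrier is the lower is said only for gaps over 1.0 kcal/mol; 298.15 K and 1 atm, ideal gas, are the conditions of the free energies.

In electronic energy the calculation gives 23.2 kcal/mol for the 2-fluorophenyl member and 18.2 kcal/mol for the trifluoroacetyl member; the trifluoroacetyl member's is the lower by 5.0 kcal/mol.

For the 2-fluorophenyl member the barrier in free energy is 20.3 kcal/mol, for the trifluoroacetyl member it is 16.0 kcal/mol: the trifluoroacetyl member has the lower barrier, by 4.3 kcal/mol.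

From electronic energy to free energy the 2-fluorophenyl member's barrier moves by -2.9 kcal/mol and the trifluoroacetyl member's by -2.2 kcal/mol; with its sign, as the trifluoroacetyl member's barrier less the 2-fluorophenyl member's, the gap reads -5.0 kcal/mol and then -4.3 kcal/mol: a move of 0.7 kcal/mol.

For the 130 pairs counted in this class, which 110 reactions make up, 2.9 kcal/mol is the median size of a barrier's move and 0.2 kcal/mol that of a gap's; eight of ten gaps move by 0.6 kcal/mol or less; taken over the 61 pairs whose gap is called in electronic energy: the same order in free energy in 60, the other order in none, too close to call in 1; this pair is among those counted.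

Turning to a further pair of the class, the gap in electronic energy carries over to free energy as it is, within 0.6 kcal/mol in eight cases of ten; a barrier by itself moves by 2.9 kcal/mol in the median, at least twice as far as a gap (0.2 kcal/mol); how true the harmonic treatment is lies outside these numbers.

For this pair the gap's move is 0.7 kcal/mol: beyond the 0.6 kcal/mol that covers eight cases of ten; the trifluoroacetyl member has the lower barrier in electronic energy and in free energy alike: the order holds.

How often such an estimate holds was counted on some computed cases of the class; for further cases it may hold less often.

On the same geometries the more reliable ωB97M-V/def2-TZVP gives electronic barriers of 31.5 kcal/mol for the 2-fluorophenyl member and 26.8 kcal/mol for the trifluoroacetyl member.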